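Bonds to make and break in `CCC[C:7](=O)[N:2](C)/[C:1](C)=[N:6]/CC>>CCC[C:7](=O)[N:6](CC)/[C:1](C)=[N:2]/C`: C7-N6 forms and C7-N2 breaks. Those are the two bonds that appear or vanish as drawn; the other two changes are shifts of bond order inside the nitrogen-carbon-nitrogen unit. N2-C1 rises to a double bond. C1-N6 drops to a single bond.

Reading the left side atom by atom. C7 is the carbonyl carbon of a butanoyl group: a propyl chain on one side, the carbonyl oxygen doubly bonded, and N2 as its third neighbour. N2 has three single bonds, to C7, to C1 and to a methyl group, and carries no hydrogen. C1 bears a methyl group of its own, is singly bonded to N2 and doubly bonded to N6. N6 carries an ethyl group and, as drawn, a lone pair. So the left side is an acylated amidine, with the acyl group on the methyl-bearing nitrogen.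

Now the right side. C7 is still a carbonyl carbon with the same propyl chain, but its nitrogen neighbour is N6, which now has three single bonds, to C7, to C1 and to the ethyl group. N2 is left with the methyl group and a double bond to C1. C1 keeps its methyl group and both nitrogens. Nothing else in the molecule is touched: the propyl chain, the carbonyl oxygen and the alkyl groups on the nitrogens stay where they were drawn. Neither side has a formal charge, and the two sides are isomers. In short, the acyl group changes nitrogen across C1, and the amidine's double bond changes place in the opposite sense. The two nitrogens differ by their alkyl group alone, methyl against ethyl. How high is the saddle point between these two isomers?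

Each number in a solvent rests on single points at the gas-phase geometries, in electronic energy at B3LYP-D3(BJ)/def2-SVP, and is set against the gas phase; the barrier is counted from the minimum at the reactant end of the path; up to 0.5 kcal/mol counts as about the same. The calculation finds a barrier of 28.9 kcal/mol in the gas phase. The conductor-like model lowers the barrier by 3.3 kcal/mol in acetonitrile and lowers it by 1.7 kcal/mol in toluene. SMD lowers the barrier by 2.8 kcal/mol in acetonitrile and lowers it by 1.5 kcal/mol in toluene. Which of the two continuum models is used, the conductor-like one or SMD, moves the barrier by no more than 0.5 kcal/mol for either solvent. Charges are IAO charges. The labelled atoms are the carbonyl carbon C7, the two nitrogens N2 and N6, and the amidine carbon C1 between them; at them C7-N6 forms, C7-N2 breaks, N2-C1 rises to a double bond and C1-N6 drops to a single bond. At the transition state the labelled atoms bear about as much charge, signs aside, as at the reactant end of the path. Take 100 steps computed alike whose labelled atoms bear about as much charge, signs aside, at the transition state: acetonitrile in the conductor-like model lowers the barrier in 51 of them, leaves it about the same in 33 and raises it in 16; this step is among the 51 with the lower barrier; in SMD acetonitrile lowers this step's barrier.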